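Every bond survives this step, and both sides share a single drawing: `[CH2:1](C#C)[N:4]([c:2]1[n:3]c(cs1)-c1c(C)cc(cc1)C)[C:5]([c:7]1ccccc1)=[O:6]`. N4 is the hub of the molecule. It carries a propargyl chain through C1, a thiazole ring through C2 and a benzoyl group through C5. In the thiazole, C2 lies between N3 and the ring sulfur, and the far side of the ring bears a dimethylphenyl group. The phenyl ring of the benzoyl group hangs from C7 and has no other substituent. The motion is a rotation about the carbon-nitrogen bond in an N-aryl amide. The axis is C5-N4. At its carbonyl end sit O6 and C7, and at its nitrogen end sit C1 and C2, the chain and the ring that must exchange places. The source of both geometries and energies is OrbMol v2, a neural network potential.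

The drawing leaves several matters open. Which group on N4 faces O6 at each end of the path? How far do the dihedral angles travel, and where do the groups on N4 stand at the top? What happens to the axis bond and to the carbonyl bond there? Does N4 stay flat? Do the neighbouring bonds stay still while the axis turns? How high does the barrier lie, and where does the end lie against the start?

The potential was built to copy ωB97M-V/def2-TZVPD. At the start C2 stands on the side of O6, and at the end C1 does. The dihedral angle O6-C5-N4-C1 goes from about 165° through 73° in the transition structure to about 10°, and the torsion angle O6-C5-N4-C2 moves from about 0° through -73° in the transition state to about -160°. At the transition state both groups on N4 lean toward O6, one on each face of the carbonyl plane. At the transition state C5-N4 is 1.45 Å; it is 1.38 Å at the start and 1.39 Å at the end. At the transition state C5-O6 is 1.20 Å; it is 1.22 Å at the start and 1.21 Å at the end. The sum of the three bond angles at N4 is 358° at the start, about 350° in the transition state and 359° at the end. C5-C7 turns as well on the way. A turn about N4-C2 comes with the motion: the tilt about N4-C2, counted from flat, moves from about 15° through about 15° at the saddle to about 50°.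

Barriers count from the starting form, in gas-phase electronic energy. The path from the first form demands a climb of 11.7 kcal/mol to the saddle point. A single starting conformer underlies the barrier. The step ends 1.0 kcal/mol above its start, and the same profile gives 10.7 kcal/mol for the reverse step. Only one of the two paths over the top was followed.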